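Two bonds have to be made in `F[C:5]F.C[Si](C)(C)[C:2](C)=[CH2:9]>>C[Si](C)(C)[C@@:2]1(C)[C:5](F)(F)[CH2:9]1`: C5-C9 and C5-C2, which join the carbene carbon C5 to both ends of the alkene. Nothing has to break outright, and C9-C2 drops to a single bond. C2 carries the methyl and trimethylsilyl groups, C9 is the methylene end, and C5 brings its two fluorines along. The drawn product contains a three-membered ring. The step drawn here, read from left to right, is an addition of a singlet carbene to an alkene (cyclopropanation).

How high is the saddle point of this step? Which kind of energy is meant by that height, and from which zero is it counted? Unless something else is named, barriers are counted from the separated molecules and given in electronic energy, in the gas phase, at ωB97M-V/def2-TZVP//B3LYP-D3(BJ)/def2-SVP. The calculation finds a barrier of 7.5 kcal/mol in electronic energy above the separated molecules at ωB97M-V/def2-TZVP//B3LYP-D3(BJ)/def2-SVP in the gas phase for this saddle point. Zero-point energy is the next term, and with it the step has a barrier of 9.0 kcal/mol in electronic energy with zero-point energy above the separated molecules at ωB97M-V/def2-TZVP//B3LYP-D3(BJ)/def2-SVP in the gas phase. The enthalpy of activation is the enthalpy of the transition state minus that of the starting species at the same temperature. Enthalpy then brings a barrier of 8.3 kcal/mol in enthalpy above the separated molecules at ωB97M-V/def2-TZVP//B3LYP-D3(BJ)/def2-SVP in the gas phase. Turning to free energy, the step shows a barrier of 21.2 kcal/mol in free energy (harmonic, 1 atm) above the separated molecules at ωB97M-V/def2-TZVP//B3LYP-D3(BJ)/def2-SVP in the gas phase. The treatment of the low modes enters next, giving a barrier of 21.4 kcal/mol in free energy (low modes after Grimme, 1 atm) above the separated molecules at ωB97M-V/def2-TZVP//B3LYP-D3(BJ)/def2-SVP in the gas phase. The standard state closes this series: the harmonic treatment comes to a barrier of 19.3 kcal/mol in free energy (harmonic, 1 M) above the separated molecules at ωB97M-V/def2-TZVP//B3LYP-D3(BJ)/def2-SVP in the gas phase, and the Grimme treatment to a barrier of 19.5 kcal/mol in free energy (low modes after Grimme, 1 M) above the separated molecules at ωB97M-V/def2-TZVP//B3LYP-D3(BJ)/def2-SVP in the gas phase.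

From where is all this counted? Up to here the zero has been the separated molecules. The two partners also meet in a complex, the minimum at the reactant end of the path, and that minimum is a starting point of its own. The same saddle point then stands at a barrier of 10.5 kcal/mol in electronic energy above the complex of the two partners at ωB97M-V/def2-TZVP//B3LYP-D3(BJ)/def2-SVP in the gas phase. The corresponding figure for free energy is a barrier of 13.3 kcal/mol in free energy (harmonic, 1 M) above the complex of the two partners at ωB97M-V/def2-TZVP//B3LYP-D3(BJ)/def2-SVP in the gas phase. Counted from the complex of the two partners the barrier in electronic energy at B3LYP-D3(BJ)/def2-SVP in the gas phase is 6.4 kcal/mol higher than counted from the separated molecules. Keep basis-set superposition in mind: with a double-zeta basis, partners that sit close use each other's basis functions, so the complex and the saddle point both come out a few kcal/mol too low relative to the separated molecules.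

Where does the step lead? The path ends with a reaction energy of -52.0 kcal/mol in electronic energy between the minima at the two ends of the path at B3LYP-D3(BJ)/def2-SVP in the gas phase. The step has a reaction energy of -49.7 kcal/mol in electronic energy between the minima at the two ends of the path at ωB97M-V/def2-TZVP//B3LYP-D3(BJ)/def2-SVP in the gas phase.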